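The reaction as drawn is `C/[CH:7]=[C:1](\N)[NH:6][CH:3](O)[CH3:8]>>C[CH:7](/[C:1](N)=[NH+:6]\[CH-:3]O)[CH3:8]`. Sorted by what happens to the bonds, this step stands with steps that start from one molecule, from a public data set, recomputed at one level, in which likewise a carbon-carbon bond forms, a carbon-carbon bond breaks, a carbon-nitrogen single bond becomes a double bond and a carbon-carbon double bond becomes a single bond. The class takes in which changing bonds share an atom and leaves out all else in a structure; in size the members go up to 9 non-hydrogen atoms. C1 carries an amino group and is joined by a double bond to C7, which bears one hydrogen and a methyl group. The third substituent on C1 is N6, a nitrogen with one hydrogen that links C1 to C3. C3 bears one hydrogen, a hydroxyl group and the methyl carbon C8. The reactant is neutral and open-chain, and C1-C7 is its only double bond. The methyl carbon C8 is the atom that changes partner: C3-C8 breaks and C8-C7 forms. In the same step C1-C7 drops to a single bond. In the product, C7 bears two methyl groups and one hydrogen, an isopropyl group on C1. N6 now carries a formal positive charge and is drawn with a double bond to C1. C3, stripped of its carbon substituent, bears one hydrogen, the hydroxyl group and a formal negative charge. Measured from the minimum at the reactant end of the path, the two barriers share one level, B3LYP-D3(BJ)/def2-SVP in the gas phase, which also gave geometries and harmonic frequencies; in this class one molecule passes through the saddle point. The zero-point energy is the vibrational energy left at absolute zero; the saddle point's share less the starting point's is added to the electronic barrier. A correction of -3.2 kcal/mol leads from this step's barrier of 78.4 kcal/mol in electronic energy to 75.2 kcal/mol with zero-point energy. The class is counted over 36 steps: their median correction is -2.8 kcal/mol, and four in five of them fall between -3.6 kcal/mol and -1.4 kcal/mol; the step told here lies inside that range. A margin of 1.4 kcal/mol around the electronic barrier less 2.8 kcal/mol took in at least four in five of these steps: keep it for a further step. What the median correction gives here, 75.6 kcal/mol, misses the computed 75.2 kcal/mol by 0.4 kcal/mol: inside the margin.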